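`COC(=O)[N-:3]/[N+:2](C)=[N:1]/C.CO[CH:8]=[CH2:9]`

The bonds we have to make are N1-C8 and N3-C9, and we write the step out in full so that everybody can see which ends meet: `COC(=O)[N-:3]/[N+:2](C)=[N:1]/C.CO[CH:8]=[CH2:9]>>COC(=O)[N:3]1[N:2](C)[N:1](C)[C@@H:8](OC)[CH2:9]1`. The step drawn here, read from left to right, is a 1,3-dipolar cycloaddition of an azimine to an alkene.

Let us read the left side. In `C/[N:1]=[N+:2](\C)[N-:3]C(=O)OC` we have a chain of three nitrogens: N3 carries the methoxycarbonyl group and the formal negative charge, N2 carries a methyl group and the formal positive charge, and N1 carries the other methyl group and a double bond to N2. In `[CH2:9]=[CH:8]OC` the methoxy group stands on C8, and C9 is the methylene end. So N1 meets the carbon with the methoxy group, and N3 meets the methylene end.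

As drawn, there is nothing to break outright. N1-N2 drops to a single bond, and C8-C9 drops to a single bond. The product `COC(=O)[N:3]1[CH2:9][C@H:8](OC)[N:1](C)[N:2]1C` is a five-membered ring of N3, N2, N1, C8 and C9, and it has no formal charges left.

Now the energy of getting there. The saddle point between these two sides has the endo shape, and we take it, with the minima on both sides, as optimised at B3LYP-D3(BJ)/def2-SVP. Every other level we look at is a single point on those geometries. How high is the barrier at the geometry's own level, what do the other levels give, and how far does each number stand from the first?

The setting, unless another is named: electronic energy, B3LYP-D3(BJ)/def2-SVP, the gas phase, with a barrier measured from the separated molecules. The calculation arrives at a barrier of 9.2 kcal/mol in electronic energy above the separated molecules at B3LYP-D3(BJ)/def2-SVP in the gas phase.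

We leave the geometries as they stand and take one basis set after the other. A single point yields a barrier of 18.1 kcal/mol in electronic energy above the separated molecules at B3LYP/6-31G(d)//B3LYP-D3(BJ)/def2-SVP in the gas phase. Next to it stands a barrier of 17.8 kcal/mol in electronic energy above the separated molecules at B3LYP/def2-SVP//B3LYP-D3(BJ)/def2-SVP in the gas phase. Then we change functional and basis set in one move, and the single point carries a barrier of 14.3 kcal/mol in electronic energy above the separated molecules at M06-2X/6-311+G(d,p)//B3LYP-D3(BJ)/def2-SVP in the gas phase.

Now the reaction energies, from the separate molecules on the left to the ring on the right. The calculation assigns the step a reaction energy of -47.7 kcal/mol in electronic energy between the separate, relaxed molecules of the two sides at B3LYP-D3(BJ)/def2-SVP in the gas phase. The single points bring a reaction energy of -38.8 kcal/mol in electronic energy between the separate, relaxed molecules of the two sides at B3LYP/6-31G(d)//B3LYP-D3(BJ)/def2-SVP in the gas phase. Beside that stands a reaction energy of -40.2 kcal/mol in electronic energy between the separate, relaxed molecules of the two sides at B3LYP/def2-SVP//B3LYP-D3(BJ)/def2-SVP in the gas phase. The last of our levels returns a reaction energy of -51.1 kcal/mol in electronic energy between the separate, relaxed molecules of the two sides at M06-2X/6-311+G(d,p)//B3LYP-D3(BJ)/def2-SVP in the gas phase.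

How far does each barrier stand from the one we began with? We take the levels in the same order. In electronic energy in the gas phase, the change from B3LYP-D3(BJ)/def2-SVP to B3LYP/6-31G(d)//B3LYP-D3(BJ)/def2-SVP raises the barrier, counted from the separated molecules, by 8.9 kcal/mol. For the last level on our board, in electronic energy in the gas phase, the change from B3LYP-D3(BJ)/def2-SVP to M06-2X/6-311+G(d,p)//B3LYP-D3(BJ)/def2-SVP raises the barrier, counted from the separated molecules, by 5.1 kcal/mol.

One term remains to be looked at, the dispersion term in the level the geometries come from. At B3LYP-D3(BJ)/def2-SVP, in electronic energy, the D3(BJ) dispersion term lowers the barrier, counted from the separated molecules, by 8.6 kcal/mol.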